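`C[O:8][C@H:1](C)[C:9](=O)[NH:7]N`

What stands on the atoms, before anyone claims anything? C1 carries a methyl group, a hydrogen and the methoxy oxygen O8. Next to it sits C9, a carbonyl carbon that also holds N7, and N7 carries a second nitrogen. The reaction as drawn is `C[O:8][C@H:1](C)[C:9](=O)[NH:7]N>>C[O:8][C:9](=O)[C@H:1](C)[NH:7]N`. C1-N7 forms and C9-O8 forms, while C1-O8 breaks and N7-C9 breaks. The methoxy group and the nitrogen trade places between C1 and C9, and the reacting atoms form a ring of four atoms at the transition state.

From the structures one would expect such an exchange to be costly. The forecaster reasoned that two bonds breaking at once in a ring of four atoms would demand more than an ordinary addition or elimination, and that the methyl and the carbonyl would offer little relief. The natural entry should be the lone pair of O8 adding to the carbonyl carbon C9. The forecaster expected N7-C9 to break as the tetrahedral arrangement collapsed, with N7 then reaching C1 as C1-O8 let go. So C9-O8 should form before N7-C9 breaks. The transition state should sit roughly midway, since the forecaster judged the reorganization to be mutual. The forecaster concluded that the path would run in two stages, with the new carbon-oxygen bond built first and the nitrogen transfer past the saddle.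

What follows is electronic energy at B3LYP-D3(BJ)/def2-SVP in the gas phase wherever nothing else is named, with each barrier counted from the minimum at the reactant end of the path. Likewise, bond orders are Wiberg bond orders in the IAO basis.

Can O8 hold on to two carbons at once? At 26% of the stretch of the path in which the bonds change the electronic energy at B3LYP-D3(BJ)/def2-SVP in the gas phase is 79.6 kcal/mol above the minimum at the reactant end of the path, with C1-N7 at 2.34 Å (bond order 0.05), C9-O8 at 1.81 Å (0.32), C1-O8 at 2.07 Å (0.52), N7-C9 at 1.42 Å (1.02).

Where does the transition state lie? The transition state comes at 38% of the stretch of the path in which the bonds change. The blind forecast that the transition state would be central holds: judged by how far the bond changes have come at the transition state, 46% on average (under 40% early, over 60% late), the transition state is central; the per cent of the stretch says where it lies on the way, which is another measure.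

Which of the two bonds at O8 has moved further at the transition state? At the transition state, C1-O8 is further along than C9-O8.

And do C9-O8 and N7-C9 change together, or one after the other? The blind forecast that C9-O8 would change before N7-C9 along the path holds: along the path C9-O8 changes before N7-C9.

What of C1-O8 against N7-C9? Along the path N7-C9 lags behind C1-O8. The forecaster's expectation that N7-C9 would break before C1-O8 does not hold. Concerning the shape of the path, the blind forecast that the path would run in two stages does not hold: the path has a single stage.

How high is the saddle, then? The calculation gives a barrier in electronic energy above the minimum at the reactant end of the path at ωB97M-V/def2-TZVP//B3LYP-D3(BJ)/def2-SVP in the gas phase that comes to 92.0 kcal/mol. Beside it stands a barrier in electronic energy above the minimum at the reactant end of the path at B3LYP-D3(BJ)/def2-SVP in the gas phase that comes to 86.2 kcal/mol. The blind forecast of 60.0 kcal/mol for the barrier in electronic energy above the minimum at the reactant end of the path at B3LYP-D3(BJ)/def2-SVP in the gas phase lies 26.2 kcal/mol under the calculated value.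

Past the saddle, what holds N7: C1, C9 or both? At 76% of the stretch of the path in which the bonds change the electronic energy at B3LYP-D3(BJ)/def2-SVP in the gas phase is 68.4 kcal/mol above the minimum at the reactant end of the path, with C1-N7 at 1.85 Å (bond order 0.68), C9-O8 at 1.40 Å (0.92), C1-O8 at 2.43 Å (0.03), N7-C9 at 1.72 Å (0.49).

At 76% of that stretch the path is not yet at its end: the energy there lies 61.9 kcal/mol above the minimum at the product end of the path. Last comes a reaction energy in electronic energy between the minima at the two ends of the path at B3LYP-D3(BJ)/def2-SVP in the gas phase that comes to 6.5 kcal/mol.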